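We have two bonds to name in `CO/[CH:1]=[CH:9]/[CH2:3][SiH3:6]>>CO[C@H:1]([CH:9]=[CH2:3])[SiH3:6]`: Si6-C1 forms and Si6-C3 breaks. The silyl group starts on C3 and ends on C1, the carbon that carries the methoxy group. Between those two ends stands C9, and on the board C3-C9 rises to a double bond while C9-C1 drops to a single bond. The step drawn here, read from left to right, is a 1,3-silyl shift of an allylsilane. We locate the saddle point and the minima on both sides at B3LYP-D3(BJ)/def2-SVP, and every other level we use today is a single point on those geometries. Two questions are open. How high is the saddle point above the reactant, and how far does that number differ from level to level?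

Barriers are counted from the reactant at its lowest located minimum; unless something else is named they are given in electronic energy, in the gas phase, at B3LYP-D3(BJ)/def2-SVP. The calculation gives a barrier in electronic energy above the reactant at its lowest located minimum at B3LYP-D3(BJ)/def2-SVP in the gas phase that comes to 57.5 kcal/mol. For the two sides of the step we have an 8.7 kcal/mol reaction energy in electronic energy between the separate, relaxed molecules of the two sides at B3LYP-D3(BJ)/def2-SVP in the gas phase.

We keep the basis set of the optimisation and change the functional. Now we get a barrier in electronic energy above the reactant at its lowest located minimum at PBE0-D3(BJ)/def2-SVP//B3LYP-D3(BJ)/def2-SVP in the gas phase that comes to 54.8 kcal/mol. The whole step carries a 9.8 kcal/mol reaction energy in electronic energy between the separate, relaxed molecules of the two sides at PBE0-D3(BJ)/def2-SVP//B3LYP-D3(BJ)/def2-SVP in the gas phase. Set against B3LYP-D3(BJ)/def2-SVP, PBE0-D3(BJ)/def2-SVP//B3LYP-D3(BJ)/def2-SVP lowers the barrier, counted from the reactant at its lowest located minimum, by 2.7 kcal/mol, both in electronic energy in the gas phase.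

One more functional goes on the same basis set. The saddle point now stands at a barrier in electronic energy above the reactant at its lowest located minimum at ωB97X-D/def2-SVP//B3LYP-D3(BJ)/def2-SVP in the gas phase that comes to 58.6 kcal/mol. Across the step we write down a 9.3 kcal/mol reaction energy in electronic energy between the separate, relaxed molecules of the two sides at ωB97X-D/def2-SVP//B3LYP-D3(BJ)/def2-SVP in the gas phase. Set against B3LYP-D3(BJ)/def2-SVP, ωB97X-D/def2-SVP//B3LYP-D3(BJ)/def2-SVP raises the barrier, counted from the reactant at its lowest located minimum, by 1.1 kcal/mol, both in electronic energy in the gas phase.

We hold that functional and change the basis set. Our board now carries a barrier in electronic energy above the reactant at its lowest located minimum at ωB97X-D/def2-TZVP//B3LYP-D3(BJ)/def2-SVP in the gas phase that comes to 56.1 kcal/mol. Beside it we note a 9.1 kcal/mol reaction energy in electronic energy between the separate, relaxed molecules of the two sides at ωB97X-D/def2-TZVP//B3LYP-D3(BJ)/def2-SVP in the gas phase. Set against B3LYP-D3(BJ)/def2-SVP, ωB97X-D/def2-TZVP//B3LYP-D3(BJ)/def2-SVP lowers the barrier, counted from the reactant at its lowest located minimum, by 1.4 kcal/mol, both in electronic energy in the gas phase.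

Two levels remain, and they share one further basis set. We take B3LYP/6-31G(d) and find a barrier in electronic energy above the reactant at its lowest located minimum at B3LYP/6-31G(d)//B3LYP-D3(BJ)/def2-SVP in the gas phase that comes to 58.7 kcal/mol. The two sides of the step stand at a 9.2 kcal/mol reaction energy in electronic energy between the separate, relaxed molecules of the two sides at B3LYP/6-31G(d)//B3LYP-D3(BJ)/def2-SVP in the gas phase. Set against B3LYP-D3(BJ)/def2-SVP, B3LYP/6-31G(d)//B3LYP-D3(BJ)/def2-SVP raises the barrier, counted from the reactant at its lowest located minimum, by 1.2 kcal/mol, both in electronic energy in the gas phase.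

One entry remains on our board. There the saddle point has a barrier in electronic energy above the reactant at its lowest located minimum at M06-2X/6-31G(d)//B3LYP-D3(BJ)/def2-SVP in the gas phase that comes to 56.1 kcal/mol. Reactant and product are separated by an 8.1 kcal/mol reaction energy in electronic energy between the separate, relaxed molecules of the two sides at M06-2X/6-31G(d)//B3LYP-D3(BJ)/def2-SVP in the gas phase. Set against B3LYP-D3(BJ)/def2-SVP, M06-2X/6-31G(d)//B3LYP-D3(BJ)/def2-SVP lowers the barrier, counted from the reactant at its lowest located minimum, by 1.3 kcal/mol, both in electronic energy in the gas phase.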